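In the step `C/[N:1]=[C:7](\C)[O:6][c:9]1cccc(C2CC2)c1>>C[N:1]([C:7](C)=[O:6])[c:9]1cccc(C2CC2)c1`, a methyl group sits on N1 and another methyl group on C7, while C7 also bears O6 and O6 is bonded to C9 of a benzene ring. The step drawn here, read from left to right, is a Chapman rearrangement. The reactant is an aryl imidate. N1 is doubly bonded to C7, and its methyl group is its one other substituent. C7 has three neighbours: N1, O6 and its methyl group. O6 has two neighbours, C7 and C9, and it bridges the imidate unit and the ring. C9 is a carbon of the six-membered aromatic ring, and each of its two ring neighbours bears a hydrogen. The ring carries one other substituent, a cyclopropyl group, meta to C9, so one ring carbon stands between C9 and the carbon that bears the cyclopropyl group. That three-membered ring has no labelled atom, and none of its bonds changes between the two sides. Four bonds change in the step. C9-O6 breaks and C9-N1 forms, so the aryl group passes from O6 to N1. O6-C7 rises to a double bond, and C7-N1 drops to a single bond. The product is a tertiary amide: O6 is now a carbonyl oxygen on C7, and N1 bears three carbons, those of its methyl group, C7 and C9. Barriers from the reactant at its lowest located minimum, in electronic energy, in the gas phase, on geometries optimised at B3LYP-D3(BJ)/def2-SVP. 41.2 kcal/mol at B3LYP-D3(BJ)/def2-SVP, 39.9 kcal/mol at B3LYP-D3(BJ)/def2-TZVP: this step's barrier moves by -1.3 kcal/mol between the two. That move has a median of -0.5 kcal/mol in its class (117 steps computed alike) and runs from -1.8 kcal/mol to +0.1 kcal/mol in eight of ten: this step lies inside that span. A small median move, -0.5 kcal/mol: what counts on a next step of this class computed alike is the allowance, 1.3 kcal/mol around the barrier at B3LYP-D3(BJ)/def2-SVP with the median added: it held in eight of ten or more of these steps. For this step too the sum came within the allowance: 40.7 kcal/mol, 0.8 kcal/mol from its barrier at B3LYP-D3(BJ)/def2-TZVP; taken as it is, the barrier at B3LYP-D3(BJ)/def2-SVP misses that at B3LYP-D3(BJ)/def2-TZVP by 1.3 kcal/mol; this step is one of the 117 steps counted.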